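I start with the drawing: `F[C:2]1=[C:1](c2ccccc2Cl)[O:7][C:5](=[O:4])[C:8]1=[O:9]>>[O+:4]#[C-:5].F[C:2]([C:1](c1ccccc1Cl)=[O:7])=[C:8]=[O:9]`. The ring has five atoms: C1, C2, C8, C5 and O7. C2 bears a fluorine. C5 carries O4 as a carbonyl oxygen, and C8 carries O9 in the same way. C1 bears the aryl group. Two bonds break, O7-C5 and C5-C8. C5 leaves with O4 as carbon monoxide. What stays behind is `[O:9]=[C:8]=[C:2](F)[C:1](=[O:7])c1ccccc1Cl`, with a ketene at C8 and a ketone at C1. O7-C1 rises to a double bond. C2-C1 drops to a single bond. C8-C2 rises to a double bond. C5-O4 rises to a triple bond.

Now I set the two starting molecules side by side: `[O:4]=[C:5]1[O:7][C:1](c2ccccc2Cl)=[C:2](F)[C:8]1=[O:9]` and `[O:4]=[C:5]1[O:7][C:1](c2ccc(F)cc2)=[C:2](F)[C:8]1=[O:9]`. I see one change. The aryl group on C1 is a 2-chlorophenyl in the first and a 4-fluorophenyl in the second. The chlorine stands ortho to C1, and the fluorine stands para. The rest of the drawing is identical. Where does the change sit? C1 keeps its neighbours. C1 is bonded to O7, and O7 loses its bond to C5. I place the group one atom away from a reacting atom.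

What would one expect from the structures alone? The forecaster expected the electronic part to be small. It reasoned that the ortho chlorine would force the aryl ring out of the plane of the dione. That twist should cost the starting ring part of its conjugation. Opening the ring should give the ketone at C1 torsional freedom and release that penalty. The forecaster judged this geometric part to outweigh the electronic one. The forecaster expected the 2-chlorophenyl member to have the lower barrier and guessed a size for the gap.

Energies are given in electronic energy at ωB97M-V/def2-TZVP//B3LYP-D3(BJ)/def2-SVP in the gas phase and a barrier is counted from the reactant at its lowest located minimum, unless something else is named. The blind forecast that the 2-chlorophenyl member would have the lower barrier holds: the barrier in electronic energy above the reactant at its lowest located minimum at ωB97M-V/def2-TZVP//B3LYP-D3(BJ)/def2-SVP in the gas phase for the 2-chlorophenyl member, 32.1 kcal/mol, is lower than that for the 4-fluorophenyl member, 33.2 kcal/mol. On the margin, the blind forecast of 1.3 kcal/mol for the gap by which the 2-chlorophenyl member would lie below the other, both barriers taken in electronic energy above the reactant at its lowest located minimum at ωB97M-V/def2-TZVP//B3LYP-D3(BJ)/def2-SVP in the gas phase, came out 0.2 kcal/mol too large, which counts as a hit.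

I carry one difference into the saddle points. The barrier in electronic energy above the reactant at its lowest located minimum at ωB97M-V/def2-TZVP//B3LYP-D3(BJ)/def2-SVP in the gas phase of the 2-chlorophenyl member lies 1.1 kcal/mol below that of the 4-fluorophenyl member.

Now I look at each transition state. Two bonds are breaking there, and I take them one at a time. The bond orders are of Wiberg's kind, in the IAO basis, at B3LYP-D3(BJ)/def2-SVP. I ask about O7-C5 now. O7 is the neighbour of C1, and C1 carries the changed group. The two members are about the same in the O7-C5 distance, the share of its change in bond order that O7-C5 has made and the share of its change in bond order that C5-C8 has made, all at the transition state.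

Now C5-C8, the other bond to C5. The optimised structures have C5-C8 at 2.22 Å at the transition state of the 2-chlorophenyl member and C5-C8 at 2.25 Å at the transition state of the 4-fluorophenyl member.

Where does each saddle point sit between the two ends? The transition state is late in both members.

Then I go to the end of the step, with carbon monoxide gone from the ketene. The reaction energy in electronic energy between the separate, relaxed molecules of the two sides at ωB97M-V/def2-TZVP//B3LYP-D3(BJ)/def2-SVP in the gas phase for the 2-chlorophenyl member, 21.7 kcal/mol, is lower than that for the 4-fluorophenyl member, 23.2 kcal/mol.

One comparison remains, the barriers once more. The barrier in electronic energy above the reactant at its lowest located minimum at B3LYP-D3(BJ)/def2-SVP in the gas phase for the 2-chlorophenyl member, 34.3 kcal/mol, is lower than that for the 4-fluorophenyl member, 35.9 kcal/mol.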